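What has to be made and broken in `C[C:2](=O)[CH:9](C)C.NO[CH:6]=[CH2:5]>>C[C:2](=O)[CH2:5][CH:6](ON)[CH:9](C)C`, and how high is the barrier of this step?

Start with C9-C6 and C2-C5, the bonds to be made, and C9-C2, the bond to be broken. The bonds that change in this step: two carbon-carbon bonds form, a carbon-carbon bond breaks and a carbon-carbon double bond becomes a single bond; the members of its class, steps that start from two molecules, drawn from a public data set and recomputed here, share this pattern. Of a structure only the changing bonds, and which of them have an atom in common, decide on membership; 10 non-hydrogen atoms is the largest member's size.

Now look at the two molecules, one at a time. The first molecule, `C[C:2](=O)[CH:9](C)C`, is a ketone. Its carbonyl carbon C2 carries the oxygen, a methyl group and C9. C9 is the central carbon of an isopropyl group: it bears one hydrogen and two methyl groups. The second molecule, `[CH2:5]=[CH:6]ON`, is a vinyl ether of hydroxylamine. Its double bond joins C6 to C5. C6 bears one hydrogen and the oxygen of an aminooxy group, and C5 is the methylene end, with two hydrogens. Neither molecule as drawn holds a ring, and neither carries a charge. All four reacting atoms are carbons, two from each molecule.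

Read the labels on both sides of the arrow. C6-C5 drops to a single bond. At the saddle point C2, C9, C6 and C5 form a ring of four atoms. The product, `C[C:2](=O)[CH2:5][CH:6](ON)[CH:9](C)C`, has the new bonds C2-C5 and C9-C6: C2 bears the methyl group, the carbonyl oxygen and C5; C5 is a methylene carbon between C2 and C6; C6 bears one hydrogen, the aminooxy group, C5 and C9; C9 bears one hydrogen, two methyl groups and C6.

B3LYP-D3(BJ)/def2-SVP for energies, geometries and harmonic frequencies alike, ideal gases at 298.15 K and 1 atm each; in this class two molecules meet at the saddle point, and barriers count from the separated molecules. Zero-point energy, thermal enthalpy and entropy all change on the way up; the first two changes, and minus the temperature times the third, make the electronic barrier a free energy of activation. +14.9 kcal/mol: that is the correction of this step, whose barrier is 64.7 kcal/mol in electronic energy and 79.6 kcal/mol in free energy. Taken alone the entropy term amounts to +14.8 kcal/mol; joining two freely moving molecules into one unit at the saddle point trades translation and rotation for vibration. Over 186 counted steps of the class: a median correction of +13.8 kcal/mol, +12.2 kcal/mol to +15.2 kcal/mol for four in five; this step's correction lies inside that range. With 13.8 kcal/mol added, the electronic barrier met the barrier in free energy within 1.6 kcal/mol in at least four of five counted steps; the same serves for a further step of the class. The rule's answer for this step is 78.5 kcal/mol, the calculated barrier 79.6 kcal/mol; they part by 1.1 kcal/mol: inside the margin.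

How often such an estimate holds was counted on some computed cases of the class; for further cases it may hold less often.

This step's electronic barrier is better taken from ωB97M-V/def2-TZVP, which on the same geometries gives 72.8 kcal/mol.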